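`[CH:2]#[N+:7][CH2-:5].C[C:3](C)=[CH:9]C(F)(F)F`

Exam question: what does replacing the trifluoromethyl group on C9 by a cyclopropyl group change in the ring-forming reaction of this alkene with its three-atom partner?

Answer: in `[CH:2]#[N+:7][CH2-:5].C[C:3](C)=[CH:9]C(F)(F)F>>C[C:3]1(C)[CH2:5][N:7]=[CH:2][C@H:9]1C(F)(F)F` the alkene `C[C:3](C)=[CH:9]C(F)(F)F` bears two methyl groups on C3 and the trifluoromethyl group on C9, while its counterpart `C[C:3](C)=[CH:9]C1CC1` bears the same two methyl groups on C3 and a cyclopropyl group on C9. The partner `[CH:2]#[N+:7][CH2-:5]` is the same in both members: C2 carries a hydrogen and is triply bonded to N7, and C5 is a methylene end on N7. N7 has the formal positive charge and C5 the formal negative one. Two bonds form: C2-C9 and C5-C3. The varied group sits directly on C9, an atom that gains a bond, and one atom away from C3, the other alkene carbon that gains a bond. Nothing else differs between the members.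

How high is the barrier in each member? How far has each new bond come at the transition state, and does the bond at C9 differ from the bond at C3? Which reacting atoms carry a different charge? Where does each member end?

Unless something else is named, barriers are counted from the separated molecules and given in electronic energy, in the gas phase, at ωB97M-V/def2-TZVP//B3LYP-D3(BJ)/def2-SVP. For the two barriers, from the trifluoromethyl member to the cyclopropyl member the barrier in electronic energy above the separated molecules at ωB97M-V/def2-TZVP//B3LYP-D3(BJ)/def2-SVP in the gas phase goes up by 4.4 kcal/mol, from 7.8 kcal/mol to 12.2 kcal/mol.

The transition states come next, each taken on its own. Bond orders are Wiberg bond orders in the IAO basis and charges are IAO charges, at B3LYP-D3(BJ)/def2-SVP. The new bond at the changed atom, C2-C9, is the one to ask about, and then C5-C3, one atom away from the group. How do these two bonds stand against each other in each member? C5-C3 and C2-C9 are about equally far along at the transition state of the trifluoromethyl member, and at the transition state of the cyclopropyl member, C5-C3 and C2-C9 are about equally far along. On the position along the path, the transition state is early in both members. Across the members, the two members are about the same in the share of its change in bond order that C2-C9 has made, the share of its change in bond order that C5-C3 has made and the charge on C5, all at the transition state.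

Now the atoms themselves, beginning at the carbon that holds the varied group: the charge on C9 at the transition state of the cyclopropyl member, -0.14 e, is more positive than that at the transition state of the trifluoromethyl member, -0.23 e. The atom bonding to C9 comes next: the charge on C2 at the transition state of the cyclopropyl member, -0.12 e, is more negative than that at the transition state of the trifluoromethyl member, -0.09 e. Across the alkene from C9, the charge on C3 at the transition state of the trifluoromethyl member, 0.02 e, is more positive than that at the transition state of the cyclopropyl member, -0.01 e.

What remains is the end of the step, the ring `C[C:3]1(C)[CH2:5][N:7]=[CH:2][C@H:9]1C(F)(F)F` in one member and `C[C:3]1(C)[CH2:5][N:7]=[CH:2][C@@H:9]1C1CC1` in the other, each with a carbon-nitrogen double bond between C2 and N7 and the varied group still on C9. The reaction energy in electronic energy between the separate, relaxed molecules of the two sides at ωB97M-V/def2-TZVP//B3LYP-D3(BJ)/def2-SVP in the gas phase for the trifluoromethyl member, -74.9 kcal/mol, and that for the cyclopropyl member, -74.3 kcal/mol, are about the same.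

A second pair of barriers closes the comparison: the barrier in electronic energy above the separated molecules at B3LYP-D3(BJ)/def2-SVP in the gas phase for the trifluoromethyl member, 4.3 kcal/mol, is lower than that for the cyclopropyl member, 9.6 kcal/mol.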